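`C=[CH:6][C:8](C)(C[CH:1]=[O:2])[NH2:3]`

Start with the ring of six reacting atoms at the saddle point of this step, C1, O2, H3, N3, C8 and C6, and take the reaction as drawn: `C=[CH:6][C:8](C)(C[CH:1]=[O:2])[NH2:3]>>[H]/[N:3]=[C:8](\C)C[CH:1]([OH:2])[CH:6]=C`. Sorted by what happens to the bonds, this step stands with steps that start from one molecule, from a public data set, recomputed at one level, in which likewise a carbon-carbon bond forms, a hydrogen-oxygen bond forms, a carbon-carbon bond breaks, a hydrogen-nitrogen bond breaks, a carbon-nitrogen single bond becomes a double bond and a carbon-oxygen double bond becomes a single bond. For the class it counts which bonds change and which of them share an atom, nothing else in the molecule; no member has more than 10 non-hydrogen atoms.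

What are you looking at on the left? One open-chain molecule. Look at C8: this carbon bears four groups, namely the amino group with N3, a methyl group, the vinyl group attached through C6, and a methylene group that leads to the aldehyde carbon C1. C1 carries one hydrogen and a double bond to O2. H3 is one of the two hydrogens on N3.

Which bonds change between these atoms? C8-C6 breaks and C1-C6 forms. N3-H3 breaks and O2-H3 forms. C8-N3 rises to a double bond, and C1-O2 drops to a single bond.

What is new in the product? C1 bears a hydroxyl group and the vinyl group, and C8, with its methyl and methylene groups, is doubly bonded to N3, which bears one hydrogen.

B3LYP-D3(BJ)/def2-SVP, gas phase, for energies, geometries and harmonic frequencies alike; in this class one molecule passes through the saddle point, and both barriers count from the minimum at the reactant end of the path. The zero-point energy is the vibrational energy left at absolute zero; the saddle point's share less the starting point's is added to the electronic barrier. This step's barrier is 54.3 kcal/mol in electronic energy and 52.5 kcal/mol with zero-point energy: a correction of -1.8 kcal/mol. Counted over 53 of the class's steps, the correction has a median of -3.3 kcal/mol; the middle four fifths reach from -4.6 kcal/mol to -1.9 kcal/mol; the step told here lies over that range. With 3.3 kcal/mol taken off, the electronic barrier met the barrier with zero-point energy within 1.4 kcal/mol in at least four of five counted steps; the same serves for a further step of the class. Tried on this step: 54.3 kcal/mol with 3.3 kcal/mol taken off comes to 51.0 kcal/mol; the calculation gives 52.5 kcal/mol: 1.5 kcal/mol off, outside the margin.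

How often such an estimate holds was counted on some computed cases of the class; for further cases it may hold less often.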